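Notes to self, groups on the reacting atoms straight off the drawing: `[CH:5]#[N+:4][CH2-:7].Fc1c(F)c(F)c([C:3]#[CH:1])c(F)c1F>>Fc1c(F)c(F)c([C:3]2=[CH:1][CH2:7][N:4]=[CH:5]2)c(F)c1F`. The ylide, `[CH:5]#[N+:4][CH2-:7]`, is a chain of C5, N4 and C7, and its only substituents are hydrogens: one on C5, two on C7. C5 has a triple bond to N4, N4 has the formal plus charge, and C7, the methylene end, has the formal minus charge. The alkyne, `Fc1c(F)c(F)c([C:3]#[CH:1])c(F)c1F`, has its reacting atoms in the carbon-carbon triple bond. C1 is the terminal carbon and bears one hydrogen. C3 is the inner carbon and bears the pentafluorophenyl group, attached through a ring carbon. That ring has a fluorine on each of its other five carbons, so the two positions beside the attachment carbon both hold a fluorine. Of the four reacting carbons, then, C3 is the one with a group other than hydrogen on it.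

As drawn, from left to right, this step is a 1,3-dipolar cycloaddition of a nitrile ylide to an alkyne.

Now the bonds. C5-C3 forms: this new bond joins the ylide's one-hydrogen end to the aryl-bearing alkyne carbon. C7-C1 forms: this new bond joins the methylene end to the terminal alkyne carbon. So two bonds form, each between the two partners, and the drawing shows none breaking. C3-C1 drops to a double bond. N4-C7 is drawn as a single bond in the ylide and in the product.

The product, `Fc1c(F)c(F)c([C:3]2=[CH:1][CH2:7][N:4]=[CH:5]2)c(F)c1F`, has a five-membered ring. Going round it: C3, C1, C7, N4, C5, and back to C3. C1 keeps its hydrogen, C7 keeps its two hydrogens and C5 keeps its hydrogen. N4 and C5 are joined by a double bond in the product. The pentafluorophenyl group stays on C3, which now has bonds to C5 and C1 as well, so the aryl group stands on a ring carbon. The product as drawn is neutral at N4 and C7.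

A bond's progress is the share made of its change in Wiberg bond order from end to end of the path; the energies, electronic, in the gas phase, at B3LYP-D3(BJ)/def2-SVP, count from the complex of the two partners. The step has a barrier of 10.4 kcal/mol and a reaction energy of -87.6 kcal/mol. At the saddle point C5-C3 measures 2.52 Å (bond order 0.18) and C7-C1 measures 2.40 Å (bond order 0.23). On the mean the two forming bonds have come 20% of their way at the saddle point; the 94 steps of its class computed alike show a median of 18%, eight of ten between 15% and 20%: this step lies at the upper edge of that span, within a point of its end. Cut in two at their median reaction energy, -88.7 kcal/mol, these steps part so: the more downhill half has its saddle points at a median of 17%, the other half at 19%: in this class the bonds have come less far at the saddle points of the more downhill steps; this step is of the less downhill half. Its class beside two others computed alike, in the order of their median reaction energies; each gives that median and the median of how far the bonds have come at the saddle points: this step's class, 94 steps: -88.7 kcal/mol, 18%; a Diels-Alder reaction of a 2-pyrone with an alkene, 55 steps: -13.9 kcal/mol, 40%; a loss of dinitrogen from a 2,5-disubstituted tetrazole to a nitrile imine, 278 steps: +19.6 kcal/mol, 68%. In this step's class the bonds have come within 3 points of the class's median in eight of ten or more of the steps: so much to allow for on a next step of the class; less far the more downhill that next step is. At the more reliable ωB97M-V/def2-TZVP the median reaction energy for the Diels-Alder reaction of a 2-pyrone with an alkene would be about -21 kcal/mol in place of -13.9 kcal/mol.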